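Start with the drawing: `CC(C)(C)c1ccc[n:8]c1.[CH2:6]1[O:1][O:4]1>>CC(C)(C)c1ccc[n+:8]([O-:1])c1.[CH2:6]=[O:4]`. What sits at the reacting atoms? You find N8 in a six-membered ring, flanked by two ring carbons that each carry one hydrogen, and a tert-butyl group stands on the ring carbon meta to N8. As drawn, from left to right, this step is an oxidation of a pyridine at nitrogen to its N-oxide by a dioxirane. Now the other partner, `[CH2:6]1[O:1][O:4]1`: what do you see there? You see a three-membered ring of C6, O1 and O4, with C6 a methylene carbon bonded to both oxygens and O1 bonded directly to O4. Each oxygen has two neighbours here. Which bond is new on the product side? N8-O1 forms, and in `CC(C)(C)c1ccc[n+:8]([O-:1])c1` you see N8 with three neighbours and a formal positive charge, and O1 with N8 as its one neighbour and a formal negative charge. Which bonds are gone? O1-O4 breaks and O1-C6 breaks, and O1 passes from the three-membered ring to N8. What is left of that ring? You are left with the second product, `[CH2:6]=[O:4]`, formaldehyde, which holds C6 and O4, and O4-C6 rises to a double bond. Both levels are run on one set of geometries, from B3LYP-D3(BJ)/def2-SVP; all energies are electronic energies in the gas phase; by reaction energy is meant the difference between the separate, relaxed molecules of the two sides. For this step the calculation gives a reaction energy of -35.2 kcal/mol at B3LYP-D3(BJ)/def2-SVP and of -28.2 kcal/mol at ωB97M-V/def2-TZVP, a shift of +7.0 kcal/mol. In this class, with 36 steps counted, the median shift is +6.8 kcal/mol, with eight of ten between +6.2 kcal/mol and +7.7 kcal/mol; this step is not among those counted; it lies inside that span. On a further step of the class, the class's rule gives that step's reaction energy at ωB97M-V/def2-TZVP as the one at B3LYP-D3(BJ)/def2-SVP plus 6.8 kcal/mol, give or take 0.9 kcal/mol, that span's farthest reach from its median; the margin tells how well the one level can stand in for the other in this class, not how accurate either is. On this step: -35.2 kcal/mol plus 6.8 kcal/mol gives -28.4 kcal/mol, where ωB97M-V/def2-TZVP gives -28.2 kcal/mol; the two values lie 0.2 kcal/mol apart, inside the margin; without the median shift the two values lie 7.0 kcal/mol apart.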